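`C[Si](C)(C)C/[N:7]=[CH:1]/[CH:2]=[N+:9]=[N-:8]`

Reading the drawing along the chain, N7 carries a trimethylsilylmethyl group and C2 carries the diazo group: `C[Si](C)(C)C/[N:7]=[CH:1]/[CH:2]=[N+:9]=[N-:8]>>C[Si](C)(C)C[n:7]1[cH:1][cH:2][n:9][n:8]1`. The step drawn here, read from left to right, is a ring closure of an alpha-diazoimine to a 1,2,3-triazole.

On the left stands an open chain. A methylene group joins N7 to a silicon that bears three methyl groups. N7 is the imine nitrogen, double-bonded to C1, and C1 bears one hydrogen and is joined by a single bond to C2. C2 also bears one hydrogen and is double-bonded to N9. N9 has a formal plus charge and is double-bonded to the end nitrogen N8, which has a formal minus charge. On the right stands a triazole, a five-membered ring of three nitrogens and two carbons with no formal charges. The ring runs through N7, C1, C2, N9 and N8. The one new bond is N7-N8, which closes the ring, and no bond is gone from the drawing. N7-C1 drops to a single bond. C1-C2 rises to a double bond, and C2-N9 drops to a single bond. In the product, N7 is bonded to the methylene group, C1 and N8. N8, at the other end of the new bond, bears no substituent.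

Reaction energies are differences between the reactant and the product, each at its lowest located minimum; both levels are run on one set of geometries, from B3LYP-D3(BJ)/def2-SVP; the comparison is of electronic energies in the gas phase. This step's reaction energy is -23.4 kcal/mol at B3LYP-D3(BJ)/def2-SVP and -20.7 kcal/mol at B3LYP-D3(BJ)/def2-TZVP, a shift of +2.7 kcal/mol. In this class, with 92 steps counted, the median shift is +2.3 kcal/mol, with eight of ten between +1.9 kcal/mol and +2.8 kcal/mol; this step, one of those counted, lies inside that span. Given a further step of the class, the reaction energy at B3LYP-D3(BJ)/def2-TZVP is estimated as the one at B3LYP-D3(BJ)/def2-SVP plus 2.3 kcal/mol, with a margin of 0.5 kcal/mol, that span's farthest reach from its median; that margin is on the change of level alone. This step by the rule: -23.4 kcal/mol plus 2.3 kcal/mol comes to -21.1 kcal/mol, against -20.7 kcal/mol at B3LYP-D3(BJ)/def2-TZVP, a gap of 0.4 kcal/mol, inside the margin.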